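`c1cccc2c1cc(cc2)[O:3][C@@H:8]1[O:9][CH2:5][C@H:1]([C@H:4]([OH:2])[C@H:7]1[OH:10])[F:6]`

The part that moves is the ring C7-C8-O9-C5-C1-C4, closed through the oxygen O9 and carrying a naphthyloxy group on C8: `c1cccc2c1cc(cc2)[O:3][C@@H:8]1[O:9][CH2:5][C@H:1]([C@H:4]([OH:2])[C@H:7]1[OH:10])[F:6]`. No bond forms or breaks: this is a tetrahydropyran ring passing out of its chair. O10 on C7 is equatorial, O3 on C8 is equatorial, F6 on C1 is equatorial and O2 on C4 is equatorial in the starting chair. The origin of the energies and structures is OrbMol v2, which is a neural network potential.

The forecaster saw a relaxed starting chair, with only ring hydrogens pointing axial and no axial crowding to release on leaving it. The way to the twist-boat had to cross a region where several ring torsions approached eclipsing, a cost the forecaster judged eased a little by the C5-O9 and C8-O9 bonds, mistakenly taken as long when they are the shortest in the ring, and by a ring oxygen carrying no hydrogens. The substituents were thought to add to that cost, as the flattening of the C8-C7-C4-C1 stretch pushed neighbouring oxygen and fluorine groups towards eclipsing. The chain of weak contacts, from the O10 hydroxyl to O3 or O2 and from the O2 hydroxyl towards F6, was taken to stretch and partly reorganise, with the hydroxyls rotating to keep at least one contact and offset some of the cost. The C8-O3 bond was thought to gain some axial-like character as the ring twisted, helping the later part of the path, while the naphthyl group swung as a spectator. The forecaster therefore settled on a barrier slightly above that of the parent ring.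

The potential stands in for ωB97M-V in def2-TZVPD. The two minima are a chair and a twist-boat. The ring's puckering amplitude moves from 0.58 Å through 0.55 Å at the saddle to 0.76 Å. Gas-phase electronic energy is meant, measured from the starting form. The calculation returns a barrier of 6.8 kcal/mol. The barrier is that of one initial conformer. The end lies at 0.7 kcal/mol against the start, which counts as level. This is the first leg of a ring inversion; the way on to the other chair was not computed. For the barrier the guess was 10.8 kcal/mol, 4.0 kcal/mol too high.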